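`C/[N+:3]([CH2-:4])=[CH:7]\[C:2](C)=O.C[C:1]#[C:6]CC#N`

The bonds at issue are C7-C6 and C4-C1, in the reaction `C/[N+:3]([CH2-:4])=[CH:7]\[C:2](C)=O.C[C:1]#[C:6]CC#N>>C[N:3]1[CH2:4][C:1](C)=[C:6](CC#N)[C@@H:7]1[C:2](C)=O`. The step drawn here, read from left to right, is a 1,3-dipolar cycloaddition of an azomethine ylide to an alkyne. The ylide is a chain of three atoms, C4, N3 and C7. C4 is a methylene end with the formal negative charge; N3 carries a methyl group and the formal positive charge, and is doubly bonded to C7. C7 holds one hydrogen and the acetyl group, whose carbonyl carbon is C2. The alkyne has C1 and C6 as its triple-bonded carbons: C1 bears a methyl group, and C6 bears a cyanomethyl group. C7-C6 forms at one end of the ylide and C4-C1 at the other; no bond breaks. C6-C1 drops to a double bond. Both formal charges are gone in the product, where N3 is a neutral ring amine, singly bonded to C7 and to C4. The ring has five atoms: N3, C4, C1, C6 and C7. C7, now bonded to N3, C6, C2 and hydrogen, is a stereocentre, drawn as a single enantiomer. The barriers told here are electronic energies, all at B3LYP-D3(BJ)/def2-SVP; the structures are the gas-phase ones throughout, and a solvent model is laid on them in single-point calculations; barriers are heights above the separated molecules. For this step the calculation gives a barrier of 2.0 kcal/mol in the gas phase and of 3.8 kcal/mol in a conductor-like polarizable continuum model of toluene, a shift of +1.8 kcal/mol with the change of medium. With 142 steps of this class counted, the median shift of the barrier is +1.4 kcal/mol; eight of ten lie between +1.0 kcal/mol and +1.7 kcal/mol; this step belongs to those counted and lies above that span. If a further step of this class is in question, its barrier in the gas phase plus 1.4 kcal/mol stands for the one in the conductor-like model of toluene, the margin being 0.4 kcal/mol, the span's greatest distance from the median; the margin takes up the spread of the shift: how near a continuum model comes to a real solvent is another matter. Carried out on this step, the rule gives 2.0 kcal/mol plus 1.4 kcal/mol, that is 3.4 kcal/mol, beside 3.8 kcal/mol computed in the conductor-like model of toluene, a distance of 0.4 kcal/mol, inside the margin; had nothing been added, 1.8 kcal/mol would lie between the two; the margin goes by the span's longer side, so a step past the end that lies nearer the median may still be inside it.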